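Exam question: starting from the structures, what happens along the path of `Fc1ccc([N:7]=[N+:9]=[N-:8])cc1.c1coc(C[C:5]#[CH:2])n1>>Fc1ccc(-[n:7]2[n:9][n:8][cH:2][c:5]2Cc2ncco2)cc1`, and how high is the barrier?

Answer. On the left stand two separate molecules, and the drawing shows no bond yet between them. The first is a benzene ring with fluorine on one carbon and, on the opposite carbon, an azide chain. N7 is the atom bonded to the ring, N9 is the central atom with the formal positive charge, and N8 is the terminal atom with the formal negative charge. The second molecule is a five-membered ring holding one oxygen and one nitrogen. A methylene group links this ring to C5, and C5 is joined by a triple bond to C2, the terminal carbon, which bears a hydrogen.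

The step drawn here, read from left to right, is a 1,3-dipolar cycloaddition of an azide to an alkyne.

Two bonds form: N7-C5 and N8-C2. The ring on the right of the drawing is new, has five members and holds three nitrogen atoms and two carbon atoms. In it, the carbon that carries the methylene group is bonded to the nitrogen that carries the fluorinated benzene ring. N9 stays between N7 and N8, and the hydrogen stays on C2. C5-C2 is a triple bond on the left, and on the right C5 and C2 are neighbours in the new ring. What the drawing leaves open is the energy and the geometry along the way.

The path has a single stage. Numbers come next. The level is B3LYP-D3(BJ)/def2-SVP in the gas phase, the energies are given in electronic energy and a barrier is counted from the complex of the two partners, unless something else is named. Bond orders are Wiberg bond orders in the IAO basis and charges are IAO charges.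

What are the distances N7-C5 and N8-C2 at the opening of the stretch in which the bonds change, and what is the energy there? 1% into the stretch of the path in which the bonds change, the electronic energy at B3LYP-D3(BJ)/def2-SVP in the gas phase stands at 11.6 kcal/mol above the complex of the two partners; N7-C5 is 2.52 Å long (bond order 0.06), N8-C2 is 2.47 Å long (0.07).

Where does the transition state lie? The transition state is reached at 29% of the stretch of the path in which the bonds change. At the transition state the two forming bonds stand, on average, at 22% of their change in bond order; under 40% counts as early and over 60% as late, so it is early; the per cent of the stretch measures something else, the place on the way.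

How high is the barrier? The calculation gives a barrier of 19.2 kcal/mol in electronic energy above the complex of the two partners at B3LYP-D3(BJ)/def2-SVP in the gas phase. Beside it stands a barrier of 24.1 kcal/mol in electronic energy above the complex of the two partners at ωB97M-V/def2-TZVP//B3LYP-D3(BJ)/def2-SVP in the gas phase.

At the transition state, N7-C5 and N8-C2 are the bonds to look at: 29% into the stretch of the path in which the bonds change, the electronic energy at B3LYP-D3(BJ)/def2-SVP in the gas phase stands at 19.2 kcal/mol above the complex of the two partners; N7-C5 is 2.26 Å long (bond order 0.25), N8-C2 is 2.09 Å long (0.34).

The point at 29% of that stretch is not the path's end: its energy stands 84.4 kcal/mol above the minimum at the product end of the path. The calculation finds a reaction energy of -65.2 kcal/mol in electronic energy between the minima at the two ends of the path at B3LYP-D3(BJ)/def2-SVP in the gas phase.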